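The bonds to be made and broken, named by their atom labels, can be read straight from the reaction as drawn: `CC(C)(c1c(F)c(F)c(F)c(F)c1F)[CH:4]=[O+:2][BH3-:7]>>CC(C)(c1c(F)c(F)c(F)c(F)c1F)[CH2:4][O:2][BH2:7]`.

As drawn, from left to right, this step is a hydride shift from boron to carbon in the Lewis adduct of a borane and a carbonyl compound.

The bond to be made is H7-C4, and the bond to be broken is B7-H7. H7 starts on B7 and ends on C4, and those two atoms share one neighbour, O2. On the left, O2 carries a formal positive charge and B7 a formal negative charge. O2 is joined to C4 by a double bond and to B7 by a single bond. B7 holds three hydrogens, H7 among them. C4 holds one unnamed hydrogen, and its remaining neighbour is a quaternary carbon. That quaternary carbon carries two methyl groups and a pentafluorophenyl group. The ring of that group has six carbons: five carry a fluorine, and the sixth is the one joined to the quaternary carbon. None of the bonds in these groups is made or broken in this step.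

On the right stands a neutral molecule with no formal charges. The new bond is H7-C4, so C4 now bears two hydrogens, and C4-O2 drops to a single bond. B7 now bears two hydrogens and has O2 as its third neighbour. B7-O2 is drawn as a single bond on both sides of the arrow.

Electronic energies in the gas phase, barriers from the reactant at its lowest located minimum; both levels on geometries from B3LYP-D3(BJ)/def2-SVP. -0.7 kcal/mol: by so much this step's barrier moves from B3LYP-D3(BJ)/def2-SVP, 16.2 kcal/mol, to B3LYP-D3(BJ)/def2-TZVP, 15.5 kcal/mol. In its class, 30 steps computed alike, the same change comes to -0.7 kcal/mol in the median and to between -1.2 kcal/mol and -0.4 kcal/mol in eight of ten: this step lies inside that span. For a next step of this class computed alike: add the class's median to the barrier at B3LYP-D3(BJ)/def2-SVP and allow for 0.5 kcal/mol: so near the sum came to the barrier at B3LYP-D3(BJ)/def2-TZVP in eight of ten or more of these steps. Tried on this step: 15.5 kcal/mol expected, 15.5 kcal/mol found at B3LYP-D3(BJ)/def2-TZVP: off by 0.0 kcal/mol, inside the allowance.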